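Which groups sit at the reacting atoms of `CCO[C@@H:5]1[CH:9]=[CH:8][S:2]1>>CCO/[CH:5]=[CH:9]/[CH:8]=[S:2]`? C5 carries an ethoxy group through its oxygen and one hydrogen, and it is the one saturated ring carbon, a stereocentre as drawn. C8 and C9 carry one hydrogen each and share the ring double bond. S2 carries no group of its own and has just its two ring bonds, to C5 and to C8.

As drawn, from left to right, this step is a four-electron ring opening of a 2H-thiete.

Which bonds change? S2-C5 breaks, and the ring opens. C9-C5 rises to a double bond. C8-C9 drops to a single bond. S2-C8 rises to a double bond.

What is new in the product, `CCO/[CH:5]=[CH:9]/[CH:8]=[S:2]`? It is an open chain. C5 is now an alkene carbon that bears the ethoxy group, and S2 stands at the chain end, bound to C8 alone, as the sulfur of a thioaldehyde.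

B3LYP-D3(BJ)/def2-SVP for energies, geometries and harmonic frequencies alike, an ideal gas at 298.15 K and 1 atm; in this class one molecule passes through the saddle point, and barriers count from the reactant at its lowest located minimum.

Three terms lead from the electronic barrier to the free energy of activation: zero-point energy, thermal enthalpy, and minus the temperature times the entropy, each as a change.

For this step the calculation gives 6.7 kcal/mol in electronic energy and 6.4 kcal/mol in free energy: its correction is -0.3 kcal/mol.

Among 106 steps of this class the correction runs from -1.9 kcal/mol to -0.5 kcal/mol in four cases of five, with -1.2 kcal/mol as its median; the step told here lies over that range.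

A margin of 0.7 kcal/mol around the electronic barrier less 1.2 kcal/mol took in at least four in five of these steps: keep it for a further step.

On this step the rule predicts 5.5 kcal/mol, the calculation finds 6.4 kcal/mol, 0.9 kcal/mol away, outside the margin.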